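How high is the barrier when this alkene meets furan, and how long are the two new bonds at the transition state?

Begin with the drawing: `c1c(cc2c(c1)cccc2)/[CH:4]=[CH:2]/C(N(CC(NCc1ccncc1)=O)C)=O.[cH:3]1[cH:5][cH:8][cH:7]o1>>C(C(=O)NCc1ccncc1)N(C([C@H:2]1[C@H:3]2O[C@H:7]([CH:8]=[CH:5]2)[C@@H:4]1c1ccc2ccccc2c1)=O)C`. In the substrate, C2 carries the amide carbonyl group and C4 carries the naphthyl group, and these two carbons share a double bond. In the furan, C7 and C3 are the carbons bonded to the ring oxygen, with C8 and C5 between them. Compare the two sides and you can read off what changes. C4-C7 and C2-C3 are new bonds, and in the product the oxygen bridges C7 and C3. C2-C4, C7-C8 and C5-C3 each drop to a single bond, and C8-C5 rises to a double bond.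

The reaction is a Diels-Alder reaction.

Let us first reason as someone with only the drawings would. The forecaster saw the drawings, the bonds that change, the method and the questions, and no number. The forecaster reasoned that the furan would give up the stabilisation of its ring at the transition state. It argued that the alkene would be a poor partner, because nitrogen would donate into the carbonyl group and weaken it as an acceptor. The naphthyl group should cost something as well, since its conjugation with the alkene would be lost as C4 pyramidalises. The forecaster judged that these costs would all add to the barrier.

For the geometry, the forecaster reasoned that the carbonyl group would polarise the alkene and make C4 the electrophilic site. It expected the furan carbon C7 to bond there first, with negative charge pushed toward C2 and the amide carbonyl. That should favour a shorter C4-C7. The naphthyl group and the weak amide acceptor should temper this effect, so the forecaster expected a moderate gap between the two lengths.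

Now turn to the calculation. The neural network potential OrbMol v2 gave both energies and geometries. The potential imitates ωB97M-V/def2-TZVPD. Energies and geometries both carry a correction from a small network trained on related steps at the potential's target DFT level. Barriers count from the complex of both partners, in gas-phase electronic energy.

For this step the calculation gives a barrier that comes to 24.1 kcal/mol. The blind forecast of 27.0 kcal/mol for the barrier ended up 2.9 kcal/mol too high. For the step as a whole, the computed balance is an energy of reaction of -5.9 kcal/mol from start to end of the path. The barrier counts from one arrangement and conformer of the partners, and a lower one may exist.

Next, look at the bonds themselves. GFN2-xTB gave both the charges and the Wiberg bond orders. The saddle point shows a bond order of 0.38 for C4-C7 at the saddle point and a bond order of 0.34 for C2-C3. The alkene bond there has a bond order of 1.40 for C2-C4. Around the furan ring, the same structure has a bond order of 1.29 for C7-C8, a bond order of 1.56 for C8-C5 and a bond order of 1.31 for C5-C3.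

Finally, the lengths. For reference, the product shows C4-C7 measuring 1.57 Å at the end of the path and C2-C3 at 1.57 Å at the path's product end. The optimised saddle point has C4-C7 at 2.07 Å. The guess of 2.12 Å for C4-C7 lay 0.05 Å too long. The second new bond there appears as C2-C3 at 2.15 Å at the saddle. The guess of 2.32 Å for C2-C3 proved 0.17 Å too long. The carbonyl group on the alkene lies away from the diene (exo), and the other approach is not told here.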